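The bonds to be made and broken are read from the labelled atoms of `c1cc(C2CCCC2)[n:9][c:1]([N:3]=[N+:4]=[N-:2])c1>>c1cc(C2CCCC2)[n:9]2[n:2][n:4][n:3][c:1]2c1`. The step drawn here, read from left to right, is an azide-tetrazole ring closure. N9-N2 forms, and it is the one new bond of the step. No bond breaks, so every atom of the reactant stays in the product and the two structures are isomers. C1-N3 gains double-bond character: on the left it is the single bond that ties the azide group to the pyridine ring, and on the right it is an edge of the new ring. N4-N2 stays between the same two atoms and becomes a further edge of that ring.

The reactant is a pyridine whose ring nitrogen is N9. This nitrogen has two neighbours in the ring, and each is a carbon bearing a substituent. C1 carries the azide group, a chain of three nitrogens attached through N3, with N4 in the middle and N2 at the free end. As drawn, N4 bears a formal positive charge and N2 a formal negative charge, so the group is neutral overall. The other neighbour of N9 is an unlabelled ring carbon that carries a cyclopentyl group, a saturated ring of five carbons attached through one of them. That group appears unchanged in the product. The three remaining positions of the pyridine ring, which lie between C1 and the cyclopentyl-bearing carbon, are carbons that each bear a hydrogen. N9 itself bears neither a substituent nor a hydrogen, and the three nitrogens of the azide group bear no hydrogen either.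

In the product, N2 is joined to N9 as well as to N4, so the azide chain has closed onto the ring nitrogen. The new ring has five members, N9, N2, N4, N3 and C1: four nitrogens and one carbon. It shares N9 and C1 with the six-membered ring, so the two rings are fused. N9 now has three ring bonds, to C1, to N2 and to the carbon bearing the cyclopentyl group, and the product is drawn with formal charges on none of its atoms.

Counted from the minimum at the reactant end of the path, the energies are electronic, at B3LYP-D3(BJ)/def2-SVP in the gas phase; how far a bond has come is measured by the share made of its change in Wiberg bond order from end to end of the path. 19.5 kcal/mol up to the saddle point, -0.2 kcal/mol from end to end of the path. At the saddle point N9-N2 measures 2.00 Å (bond order 0.43). There the forming bond has come 36% of its way; in its class, 382 steps computed alike, the median is 36% and eight of ten lie between 23% and 39%: this step lies inside that span. Cut in two at their median reaction energy, +0.9 kcal/mol, these steps part so: the half with the lower reaction energies has its saddle points at a median of 25%, the other half at 38%: in this class the bonds have come less far at the saddle points of the steps with the lower reaction energies; this step is of the half with the lower reaction energies. Three classes computed alike, in the order of their median reaction energies, each with that median and with the median of how far the bonds have come at its saddle points: 78 steps of the kind a Diels-Alder reaction with an alkyne as the dienophile: -54.9 kcal/mol, 29%; 90 steps of the kind a Wolff rearrangement: -23.2 kcal/mol, 40%; this step's own class, 382 steps: +0.9 kcal/mol, 36%. A next step of this step's class has 13 points to allow for around the class's median: eight of ten or more of its steps keep within that; less far the lower that next step's reaction energy. At the more reliable ωB97M-V/def2-TZVP the median reaction energy for this step's class would be about -5 kcal/mol in place of +0.9 kcal/mol, so over half of the steps counted for it are downhill, not uphill. At ωB97M-V/def2-TZVP the median reaction energy for the Wolff rearrangement would be about -33 kcal/mol in place of -23.2 kcal/mol.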